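`CC(C)/[CH:6]=[N+:8](\C)[CH2-:2].Br[C:4]#[CH:7]`

An isopropyl group sits on C6 and a methyl group on N8 of the ylide, a bromine atom sits on C4 of the alkyne, and C2 and C7 carry hydrogen alone: `CC(C)/[CH:6]=[N+:8](\C)[CH2-:2].Br[C:4]#[CH:7]>>CC(C)[C@@H:6]1[N:8](C)[CH2:2][CH:7]=[C:4]1Br`. As drawn, from left to right, this step is a 1,3-dipolar cycloaddition of an azomethine ylide to an alkyne. The left-hand molecule, `[CH2-:2]/[N+:8](C)=[CH:6]/C(C)C`, is drawn with a double bond between C6 and N8, a positive formal charge on N8 and a negative formal charge on the methylene carbon C2. C2 and C6 are the two carbons of this molecule that take up new bonds. Its partner, `[CH:7]#[C:4]Br`, is bromoethyne, a terminal alkyne with a triple bond between C4 and C7, and C7 bears the terminal hydrogen. The right-hand side is a single neutral molecule, `CC(C)[C@H:6]1[C:4](Br)=[CH:7][CH2:2][N:8]1C`, a cyclic tertiary amine whose five-membered ring runs through N8, C2, C7, C4 and C6. Two bonds are new on the product side. C6-C4 joins the carbon with the isopropyl group to the carbon with the bromine atom, and C2-C7 joins the methylene carbon to the hydrogen-bearing alkyne carbon. C6-N8 drops to a single bond, and C4-C7 drops to a double bond inside the ring. The formal charges on N8 and C2 are gone from the drawing. C6 is a stereocentre in the product, with one configuration as drawn, and C4 is an alkene carbon bearing bromine right beside it. In this class two molecules become one; a single level serves throughout, B3LYP-D3(BJ)/def2-SVP in the gas phase, for geometries and harmonic frequencies too; both reaction energies are taken between the separate, relaxed molecules of the two sides, the reactant side's energy being taken off the product side's; 298.15 K, every species an ideal gas at 1 atm. The electronic reaction energy of this step, -97.7 kcal/mol, becomes -79.9 kcal/mol in free energy: the correction amounts to +17.8 kcal/mol. The entropy term alone comes to +14.1 kcal/mol: the product is one molecule where two moved and turned freely, and that motion is now vibration; zero-point energy and thermal enthalpy make up the other +3.7 kcal/mol of the correction. Leaving the class aside and counting all 22,021 computed steps in which two molecules become one, none larger than 28 non-hydrogen atoms, the corrections have their median at +18.1 kcal/mol; +16.1 kcal/mol to +19.7 kcal/mol holds four in five; without a class to go by, the estimate is the electronic reaction energy plus 18.1 kcal/mol, give or take 2.0 kcal/mol. That count is mostly of cycloadditions, though, and a whole class of any kind can lie outside its margin, often at about 15 kcal/mol. In this class by itself 482 steps are counted: a median correction of +17.9 kcal/mol, with four in five from +16.3 kcal/mol to +19.5 kcal/mol; this step lies inside that range. The finer rule puts the reaction energy in free energy of a further step of the class at its electronic reaction energy plus 17.9 kcal/mol, margin 1.6 kcal/mol, as far as that range reaches from the median; the two margins come from how far the corrections scatter; the error of the level itself is in neither. This step by the coarser rule: -79.6 kcal/mol, against -79.9 kcal/mol from the calculation, a gap of 0.3 kcal/mol, inside that rule's margin of 2.0 kcal/mol. With the class's median instead, -97.7 kcal/mol plus 17.9 kcal/mol makes -79.8 kcal/mol, 0.1 kcal/mol away from the computed -79.9 kcal/mol, inside the class's margin of 1.6 kcal/mol; on this step the class's rule is the closer of the two.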